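How high is the barrier when an iridium hydride complex reduces a thiophene aldehyde? The drawing shows the partners, a phenyl-bearing thiophene carbaldehyde and the iridium hydride complex, together with what they become: `c1ccc(-c2sccc2[CH:7]=[O:4])cc1.[IrH+:5]<-1<-2<-3<-45(<-[cH-]6[cH]4[cH]3[cH]1[cH]62)<-[NH2:3]CC[N:6]5S(=O)(C)=O>>c1ccc(-c2sccc2[CH2:7][OH:4])cc1.[Ir+:5]<-1<-2<-3<-45([N:6](CC[NH:3]5)S(=O)(=O)C)<-[cH]5[cH]1[cH]2[cH]4[cH-]53`. In kind, the step is a transfer of two hydrogens, one from iridium and one from nitrogen, to a carbonyl group. The thiophene ring carries the phenyl group on the carbon beside sulfur and the aldehyde carbon C7 on the neighbouring ring carbon, with O4 attached to C7. Both energies and geometries are those of the neural network potential OrbMol v2. The two drawn molecules form a single complex at the start and at the end, and the charges drawn on the metal and on its ring cancel, and the complex is neutral. The ligands on Ir5 at the start include cyclopentadienyl and a mesylated ethylenediamine. Within the diamine, an ethylene bridge links N3 and N6, and both nitrogens sit on Ir5, closing a ring with the metal. N6 carries the sulfonyl group, N3 carries H3 and a further hydrogen, and Ir5 carries H5. By the drawing, C7-H5 and O4-H3 form, and Ir5-H5 and N3-H3 break. The drawn end holds a primary alcohol on the thiophene ring and a hydride-free iridium complex in which N3 keeps its further hydrogen.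

The drawing leaves several matters open. Do H5 and H3 travel together or apart? How does the aldehyde sit against the complex? How far do the carbonyl group and the metal frame change on the way? What does the step cost?

The atoms that give up hydrogen come first. In the reactant form Ir5-H5 is 1.59 Å, at the transition state 1.84 Å, and in the reactant form N3-H3 is 1.02 Å, at the transition state 1.25 Å. The atoms that receive hydrogen follow. At the transition state C7-H5 is 1.26 Å, in the product form 1.09 Å, and in the product form O4-H3 measures 0.97 Å. The hydride still bridges metal and carbon at the saddle point, nearer to carbon, while the proton is on the move. The angle N3-H3-O4 is 165° in the transition structure. The saddle-point length of O4-H3 is left out, as the method fixes it less well. The framework around the moving hydrogens takes part as well. O4-C7 is 1.22 Å in the reactant form, 1.32 Å in the transition state and 1.43 Å in the product form. Ir5-N3 comes to 2.08 Å in the transition state, against 2.14 Å in the reactant form and 1.93 Å in the product form, and Ir5-N6 moves from 2.11 Å in the reactant form to 2.09 Å at the saddle and to 2.03 Å in the product form. The aromatic ring on C7 points away from the ring ligand of Ir5, and the opposite arrangement was not computed.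

OrbMol v2 was fitted to ωB97M-V/def2-TZVPD; a small network trained at this level on like steps corrected the electronic energies. Electronic energies contain no zero-point energy, while a hydrogen moves in this step. Energies are gas-phase electronic energy, measured from the first minimum. The path climbs to a saddle point 25.7 kcal/mol above the start. Only one starting arrangement and conformer of the partners was followed. Counted from the start, the final form is 7.5 kcal/mol higher, and the same profile gives 18.2 kcal/mol for the reverse step. The remaining steps of the cycle were left out.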